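Good, let us begin with the bonds. Take the bicyclic reactant `CCS[C@H]1C[C@@H:7]2[CH:4]=[N:3][C@@:6]1(C)[N:2]=[N:9]2` and ask what has to go: C6-N2 and N9-C7 both break. Nothing new forms between atoms that were apart. What happens to the bonds that stay? C6-N3 rises to a double bond, and so does C7-C4. C4-N3 drops to a single bond. N2-N9 rises to a triple bond. That pair of nitrogen atoms leaves as `N#N`, and you are left with the six-membered ring `CCS[C@H]1CC=CN=C1C`.

Now count the bridges between C6 and C7 in the reactant. There are three, each of two atoms: N2 and N9, N3 and C4, and the two saturated carbons, one of which carries the ethylthio group. The methyl group stands on C6.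

As drawn, from left to right, this step is a retro-Diels-Alder loss of dinitrogen from the bicyclic adduct of an azine and an alkene.

Where do the geometries come from? The saddle point and the minima on both sides were optimised at B3LYP-D3(BJ)/def2-SVP, and each other level you meet today is a single point on those geometries. What is open, then? How high is the saddle point, what is the reaction energy, and how far do these numbers differ from level to level?

The level is B3LYP-D3(BJ)/def2-SVP in the gas phase and the energies are given in electronic energy, unless something else is named; a barrier is counted from the reactant at its lowest located minimum. How high, then? The saddle point stands at a barrier of 8.6 kcal/mol in electronic energy above the reactant at its lowest located minimum at B3LYP-D3(BJ)/def2-SVP in the gas phase. And the two sides of the step? Between them the calculation finds a -33.9 kcal/mol reaction energy in electronic energy between the separate, relaxed molecules of the two sides at B3LYP-D3(BJ)/def2-SVP in the gas phase.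

Now change the basis set alone. What does B3LYP-D3(BJ)/def2-TZVP say? For the saddle point you get a barrier of 7.3 kcal/mol in electronic energy above the reactant at its lowest located minimum at B3LYP-D3(BJ)/def2-TZVP//B3LYP-D3(BJ)/def2-SVP in the gas phase. Going from B3LYP-D3(BJ)/def2-SVP to B3LYP-D3(BJ)/def2-TZVP//B3LYP-D3(BJ)/def2-SVP, in electronic energy in the gas phase, lowers the barrier, counted from the reactant at its lowest located minimum, by 1.3 kcal/mol. The two sides of the step now stand at a -39.4 kcal/mol reaction energy in electronic energy between the separate, relaxed molecules of the two sides at B3LYP-D3(BJ)/def2-TZVP//B3LYP-D3(BJ)/def2-SVP in the gas phase.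

Next, keep that basis set and change the functional. What does M06-2X/def2-TZVP say? The saddle point comes out with a barrier of 11.0 kcal/mol in electronic energy above the reactant at its lowest located minimum at M06-2X/def2-TZVP//B3LYP-D3(BJ)/def2-SVP in the gas phase. Going from B3LYP-D3(BJ)/def2-SVP to M06-2X/def2-TZVP//B3LYP-D3(BJ)/def2-SVP, in electronic energy in the gas phase, raises the barrier, counted from the reactant at its lowest located minimum, by 2.4 kcal/mol. For the two sides you have a -38.0 kcal/mol reaction energy in electronic energy between the separate, relaxed molecules of the two sides at M06-2X/def2-TZVP//B3LYP-D3(BJ)/def2-SVP in the gas phase.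

One functional remains, on the same basis set. What does PBE0-D3(BJ)/def2-TZVP say? Here you find a barrier of 11.2 kcal/mol in electronic energy above the reactant at its lowest located minimum at PBE0-D3(BJ)/def2-TZVP//B3LYP-D3(BJ)/def2-SVP in the gas phase. The step as a whole carries a -29.4 kcal/mol reaction energy in electronic energy between the separate, relaxed molecules of the two sides at PBE0-D3(BJ)/def2-TZVP//B3LYP-D3(BJ)/def2-SVP in the gas phase. Set against the level of the geometry, going from B3LYP-D3(BJ)/def2-SVP to PBE0-D3(BJ)/def2-TZVP//B3LYP-D3(BJ)/def2-SVP, in electronic energy in the gas phase, raises the barrier, counted from the reactant at its lowest located minimum, by 2.6 kcal/mol.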